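I start with what sits on the reacting atoms. The first molecule is `CC[N+:4](=[CH2:5])[O-:9]`. N4 carries an ethyl group and the positive charge, C5 is a methylene end double-bonded to N4, and O9 is single-bonded to N4 and carries the negative charge. The second molecule is `C/[CH:1]=[CH:8]/C`. C1 and C8 share the double bond, and each carries one methyl group.

The product is `CC[N:4]1[CH2:5][C@@H:1](C)[C@H:8](C)[O:9]1`. I trace its ring: N4, C5, C1, C8, O9, and back to N4. That makes five atoms, with the ethyl group still on N4 and a methyl group on each of C1 and C8. The formal charges are gone. C5-C1 forms and O9-C8 forms, so two new bonds close the ring. C5-N4 drops to a single bond, and C1-C8 drops to a single bond.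

The step drawn here, read from left to right, is a 1,3-dipolar cycloaddition of a nitrone to an alkene.

I fix the structures now. The saddle point and the minima on both sides were optimised at B3LYP-D3(BJ)/def2-SVP, and every other level here is a single point on those geometries. At the saddle point the reacting atoms form a ring of five atoms.

Three questions are open. How high is the barrier? What does each other level give for it? How far does each stand from the geometry's own level?

Energies are given in electronic energy at B3LYP-D3(BJ)/def2-SVP in the gas phase and a barrier is counted from the separated molecules, unless something else is named. The calculation gives a barrier that comes to 11.3 kcal/mol above the separated molecules, in electronic energy at B3LYP-D3(BJ)/def2-SVP in the gas phase.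

Now the single points, one level at a time. Staying with the same basis set, the step has a barrier that comes to 19.1 kcal/mol above the separated molecules, in electronic energy at B3LYP/def2-SVP//B3LYP-D3(BJ)/def2-SVP in the gas phase. Still on that basis set, the next single point yields a barrier that comes to 10.4 kcal/mol above the separated molecules, in electronic energy at PBE0-D3(BJ)/def2-SVP//B3LYP-D3(BJ)/def2-SVP in the gas phase. With a new basis set as well, I read a barrier that comes to 17.4 kcal/mol above the separated molecules, in electronic energy at M06-2X/def2-TZVP//B3LYP-D3(BJ)/def2-SVP in the gas phase. The remaining level brings a basis set of its own, and there the step has a barrier that comes to 16.3 kcal/mol above the separated molecules, in electronic energy at ωB97X-D/6-311+G(d,p)//B3LYP-D3(BJ)/def2-SVP in the gas phase.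

What about the two ends of the step? I begin from the geometry's own level, with a -31.3 kcal/mol reaction energy between the separate, relaxed molecules of the two sides, in electronic energy at B3LYP-D3(BJ)/def2-SVP in the gas phase. The same order of levels comes next, starting with a -25.3 kcal/mol reaction energy between the separate, relaxed molecules of the two sides, in electronic energy at B3LYP/def2-SVP//B3LYP-D3(BJ)/def2-SVP in the gas phase. The following single point carries a -38.2 kcal/mol reaction energy between the separate, relaxed molecules of the two sides, in electronic energy at PBE0-D3(BJ)/def2-SVP//B3LYP-D3(BJ)/def2-SVP in the gas phase. Then I note a -34.2 kcal/mol reaction energy between the separate, relaxed molecules of the two sides, in electronic energy at M06-2X/def2-TZVP//B3LYP-D3(BJ)/def2-SVP in the gas phase. The list closes with a -34.0 kcal/mol reaction energy between the separate, relaxed molecules of the two sides, in electronic energy at ωB97X-D/6-311+G(d,p)//B3LYP-D3(BJ)/def2-SVP in the gas phase.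

Now the distances between levels, and I take the dispersion term on its own. At B3LYP-D3(BJ)/def2-SVP, in electronic energy, the D3(BJ) dispersion term lowers the barrier, counted from the separated molecules, by 7.8 kcal/mol. I turn to the single point on the same basis set: in electronic energy in the gas phase, the change from B3LYP-D3(BJ)/def2-SVP to PBE0-D3(BJ)/def2-SVP//B3LYP-D3(BJ)/def2-SVP moves the barrier, counted from the separated molecules, by 0.9 kcal/mol: the two values count as about the same. With the basis set changed too, in electronic energy in the gas phase, the change from B3LYP-D3(BJ)/def2-SVP to M06-2X/def2-TZVP//B3LYP-D3(BJ)/def2-SVP raises the barrier, counted from the separated molecules, by 6.1 kcal/mol. For the remaining level, in electronic energy in the gas phase, the change from B3LYP-D3(BJ)/def2-SVP to ωB97X-D/6-311+G(d,p)//B3LYP-D3(BJ)/def2-SVP raises the barrier, counted from the separated molecules, by 5.0 kcal/mol.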